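The bonds that have to be made and broken carry their labels in `C[CH:4]1[N:8](O)[CH2:7][CH2:3]1>>C/[CH:4]=[N:8]\O.[CH2:7]=[CH2:3]`. C4-C3 and C7-N8 break. C7-C3 rises to a double bond, and C4-N8 rises to a double bond. No bond forms between two atoms that are unbonded in the reactant. Steps of two public data sets, computed anew, with the same pattern of forming, breaking and order-changing bonds between the same elements make up its class.

What is the reactant? `C[CH:4]1[CH2:3][CH2:7][N:8]1O` is one neutral molecule with no formal charge, built on a saturated ring of four atoms. Going round that ring, N8 is joined to C4, C4 to C3, C3 to C7, and C7 back to N8.

What sits at each ring atom? N8 bears a hydroxyl group and no hydrogen. C4 bears a methyl group and one hydrogen. C3 and C7 are methylene carbons, each with two hydrogens and no other substituent. The two substituted ring atoms are neighbours, and so are the two methylene carbons.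

How do the changing bonds lie on the ring? All four ring bonds are among them. C4-C3 and C7-N8 are opposite sides of the ring and share no atom. C7-C3 and C4-N8 are the other pair of opposite sides. At the saddle point the reacting atoms form a ring of four atoms.

What comes out? Two molecules leave the step, and neither has a ring. `C/[CH:4]=[N:8]\O` is the oxime of acetaldehyde: its new feature is the carbon-nitrogen double bond, with C4 now bearing the methyl group and one hydrogen, and N8 bearing the hydroxyl group. `C=C` is ethene, whose new feature is the carbon-carbon double bond between the two methylene carbons.

Gas phase, electronic energies, barriers from the minimum at the reactant end of the path; the geometries come from B3LYP-D3(BJ)/def2-SVP. The barrier of this step: 79.1 kcal/mol at B3LYP/def2-SVP; 78.7 kcal/mol at B3LYP-D3(BJ)/def2-SVP; the move, -0.4 kcal/mol. In its class, 85 steps computed alike, the same change comes to -0.5 kcal/mol in the median and to between -0.8 kcal/mol and +0.1 kcal/mol in eight of ten: this step lies inside that span. A small median move, -0.5 kcal/mol: what counts on a next step of this class computed alike is the allowance, 0.6 kcal/mol around the barrier at B3LYP/def2-SVP with the median added: it held in eight of ten or more of these steps. On this step itself 79.1 kcal/mol with the median added gives 78.6 kcal/mol, 0.1 kcal/mol from the 78.7 kcal/mol at B3LYP-D3(BJ)/def2-SVP: within that allowance; without the median added the miss is 0.4 kcal/mol; this step is one of the 85 steps counted.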